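What happens to the atoms in this step, and how far apart do its barriers lie between two kinds of calculation?

Start with the groups on the reacting atoms as drawn in `C=[C:7](O)[C:9](=C)/[C:3](C)=[CH:1]\[NH2:2]>>[H]/[N:2]=[CH:1]/[C:3](C)=[C:9]=C.C=[CH:7]O`: an amino group on C1, a methyl group on C3, a methylene group on C9, and a hydroxyl group and a methylene group on C7. Sorted by what happens to the bonds, this step stands with steps that start from one molecule, from a public data set, recomputed alike, in which likewise a carbon-hydrogen bond forms, a carbon-carbon bond breaks, a hydrogen-nitrogen bond breaks, a carbon-carbon single bond becomes a double bond, a carbon-nitrogen single bond becomes a double bond and a carbon-carbon double bond becomes a single bond. In the steps of one class the same bonds change and the same ones share an atom; the members have at most 9 non-hydrogen atoms.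

Now let us go through the step slowly. In the reactant, `C=[C:7](O)[C:9](=C)/[C:3](C)=[CH:1]\[NH2:2]`, a carbon chain runs from C1 through C3 and C9 to C7, with a double bond between C1 and C3 and single bonds onward. N2 carries two hydrogens, H2 among them, and C7 carries none. H2 passes from nitrogen to carbon: the N2-H2 bond breaks and C7-H2 forms. In the same step C7-C9 breaks, and the one molecule comes apart into two. N2-C1 rises to a double bond, C3-C1 drops to a single bond, and C9-C3 rises to a double bond. At the saddle point the reacting atoms form a ring of six atoms. In the product `[H]/[N:2]=[CH:1]/[C:3](C)=[C:9]=C`, C9 stands between two double bonds and N2 bears one hydrogen. In the product `C=[CH:7]O`, C7 bears the former H2 beside its hydroxyl and methylene groups.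

The geometries come from B3LYP-D3(BJ)/def2-SVP; the barriers, electronic energies in the gas phase, count from the minimum at the reactant end of the path. At B3LYP-D3(BJ)/def2-SVP this step's barrier is 69.4 kcal/mol, at ωB97M-V/def2-TZVP 75.7 kcal/mol: a move by +6.3 kcal/mol. The class's own record, 30 steps computed alike: a median move of +6.8 kcal/mol, eight of ten from +3.5 kcal/mol to +9.2 kcal/mol: this step lies inside that span. What carries over to a next step computed alike is the barrier at B3LYP-D3(BJ)/def2-SVP plus the class's median, with an allowance of 3.3 kcal/mol, as an estimate of the barrier at ωB97M-V/def2-TZVP: it held in eight of ten or more of these steps. Taken as it is, this step's barrier at B3LYP-D3(BJ)/def2-SVP misses the one at ωB97M-V/def2-TZVP by 6.3 kcal/mol; the sum with the median, 76.2 kcal/mol, is 0.5 kcal/mol off, within the allowance. This step belongs to the 30 steps counted.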